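Look at the reacting atoms in `CC(=O)[C:6](C)=[N+:9]=[N-:3].c1coc([C:8]#[CH:7])n1>>CC(=O)[C@@:6]1(C)[N:9]=[N:3][CH:7]=[C:8]1c1ncco1`: C6 carries a methyl group and an acetyl group and is bonded to the diazo nitrogen N9, which leads on to the terminal nitrogen N3. C8 carries an oxazole ring, attached at the ring carbon between its oxygen and its nitrogen, and C7 at the end of the alkyne carries a hydrogen. Partner A is `CC(=O)[C:6](C)=[N+:9]=[N-:3]`, which bears N3, C6 and N9, and partner B is `[CH:7]#[C:8]c1ncco1`, which bears C7 and C8. As drawn, from left to right, this step is a 1,3-dipolar cycloaddition of a diazo compound to an alkyne.

Which bonds have to change? Two bonds form, C6-C8 and N3-C7, and they close a ring of five atoms: C6, N9, N3, C7 and C8. In that ring C6-N9 drops to a single bond, and the triple bond C8-C7 drops to a double bond. C6 ends up as a ring carbon that holds both its methyl group and its acetyl group.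

What could be foreseen from these groups? The forecaster reasoned that the acetyl group on C6 would lower the nucleophilicity of the diazo group. It judged that the oxazole ring would leave the alkyne only mildly electron-poor. Neither partner should be strongly polarised toward the other, and the electronic match should be modest. The forecaster expected orbital overlap to be strongest between C6 and C8. It expected C6-C8 to be the shorter bond at the transition state and N3-C7 the longer one. The forecaster concluded that C6-C8 would also be ahead of N3-C7 in bond order.

What does the saddle point look like? The optimised structure has C6-C8 at 2.32 Å and N3-C7 at 2.11 Å at the transition state, with a single imaginary frequency of 454i cm-1. The blind forecast of 2.30 Å for C6-C8 at the transition state came out 0.02 Å too short, which counts as a hit. On the nitrogen side, the forecast of 2.45 Å for N3-C7 came out 0.34 Å too long.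

How far has each bond come? The charges are IAO charges and the bond orders are of Wiberg's kind, in the IAO basis, at B3LYP-D3(BJ)/def2-SVP. The bond orders there are a bond order of 0.26 for C6-C8 at the transition state and a bond order of 0.35 for N3-C7. C6-C8 has made 26% of its change in bond order, and N3-C7 has made 31% of its change in bond order. The blind forecast that C6-C8 would be further along than N3-C7 at the transition state has the numbers leaning against it: they put N3-C7 ahead, though not by enough on every measure for a firm call.

Where on the path does this point lie? The two forming bonds have made 28% of their change in bond order on average at the transition state, and this is an early transition state. The path has a single stage.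

How high is the climb? What follows is free energy (low modes after Grimme, 1 atm) at ωB97M-V/def2-TZVP on geometries from B3LYP-D3(BJ)/def2-SVP in the gas phase, with each barrier counted from the complex of the two partners, wherever nothing else is named. The calculation arrives at a 22.5 kcal/mol barrier at ωB97M-V/def2-TZVP//B3LYP-D3(BJ)/def2-SVP in the gas phase, in free energy (low modes after Grimme, 1 atm), above the complex of the two partners. The blind forecast of 22.0 kcal/mol for the barrier in free energy (low modes after Grimme, 1 atm) above the complex of the two partners at ωB97M-V/def2-TZVP//B3LYP-D3(BJ)/def2-SVP in the gas phase came out 0.5 kcal/mol too low, which counts as a hit.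

What does it cost to bend each partner into shape? The electronic distortion energy of partner B at B3LYP-D3(BJ)/def2-SVP in the gas phase, 11.4 kcal/mol, is smaller than that of partner A, 20.0 kcal/mol. The two bent partners then show an electronic interaction energy of -20.8 kcal/mol between the two distorted partners at the transition state at B3LYP-D3(BJ)/def2-SVP in the gas phase.

Which frontier pairing lies closer in energy? The gap from the HOMO of partner B to the LUMO of partner A at B3LYP-D3(BJ)/def2-SVP, 4.8 eV, is smaller than the gap from the HOMO of partner A to the LUMO of partner B at B3LYP-D3(BJ)/def2-SVP, 5.1 eV.

Where does the step end? The path closes with a reaction energy of -41.7 kcal/mol at ωB97M-V/def2-TZVP//B3LYP-D3(BJ)/def2-SVP in the gas phase, in free energy (low modes after Grimme, 1 atm), between the minima at the two ends of the path.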